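Two bonds carry the skeletal change in `[H]/[O+:1]=[C-:9]/[CH:6](C)/[C:3](N)=C(\C)O>>C/C(O)=[C:3](N)\[C:9]([OH:1])=[CH:6]/C`: C9-C3 forms and C3-C6 breaks. In the reactant `[H]/[O+:1]=[C-:9]/[CH:6](C)/[C:3](N)=C(\C)O`, C9 is the carbon drawn with a formal negative charge, joined to the protonated oxygen O1, which is drawn with a formal positive charge, and to C6. C6 bears a hydrogen and a methyl group and is bonded to C3, the alkene carbon that carries the amino group. The substituted vinyl group attached through C3 therefore leaves C6 and arrives at the neighbouring atom C9. In the product `C/C(O)=[C:3](N)\[C:9]([OH:1])=[CH:6]/C`, C9-O1 has dropped to a single bond within an ordinary hydroxyl group, and C9-C6 has risen to a double bond, so the formal charges of the reactant are gone and two alkene units stand joined through C3 and C9. At the saddle point the three carbon atoms C3, C6 and C9 make up a three-membered ring of reacting atoms, while C9-O1 lies outside that ring. The saddle point and the minima on both sides were optimised at B3LYP-D3(BJ)/def2-SVP; every other level enters as a single point on those geometries. Two questions remain open once the structures have been read. How high is the barrier for moving the vinyl group from C6 to C9? And by how much does the answer differ between the levels applied to this one saddle point? An energy needs a convention, which is this: the level is B3LYP-D3(BJ)/def2-SVP in the gas phase and the energies are given in electronic energy, unless something else is named; a barrier is counted from the minimum at the reactant end of the path. For the migration, on the geometries optimised at B3LYP-D3(BJ)/def2-SVP, the saddle point's and those of the minima on both sides, the barrier in electronic energy above the minimum at the reactant end of the path in the gas phase comes to 21.1 kcal/mol at B3LYP-D3(BJ)/def2-SVP, 22.2 kcal/mol at M06-2X/def2-TZVP and 24.5 kcal/mol at ωB97M-V/def2-TZVP. The reaction energy is taken in the same order of levels, beginning with a -47.9 kcal/mol reaction energy in electronic energy between the minima at the two ends of the path at B3LYP-D3(BJ)/def2-SVP in the gas phase. The second level yields a -47.7 kcal/mol reaction energy in electronic energy between the minima at the two ends of the path at M06-2X/def2-TZVP//B3LYP-D3(BJ)/def2-SVP in the gas phase. The third level yields a -44.8 kcal/mol reaction energy in electronic energy between the minima at the two ends of the path at ωB97M-V/def2-TZVP//B3LYP-D3(BJ)/def2-SVP in the gas phase. As for the shift of the barrier, set against B3LYP-D3(BJ)/def2-SVP, ωB97M-V/def2-TZVP//B3LYP-D3(BJ)/def2-SVP raises the barrier, counted from the minimum at the reactant end of the path, by 3.3 kcal/mol, both in electronic energy in the gas phase.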